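The bonds to be made in `[CH:7]#[N+:9][CH2-:1].C/[CH:6]=[CH:8]/Sc1ccccc1>>C[C@@H:6]1[CH:7]=[N:9][CH2:1][C@H:8]1Sc1ccccc1` are C7-C6 and C1-C8. As drawn, from left to right, this step is a 1,3-dipolar cycloaddition of a nitrile ylide to an alkene. The nitrile ylide `[CH:7]#[N+:9][CH2-:1]` is a chain of three heavy atoms, C7, N9 and C1. C7 is a terminal carbon carrying one hydrogen and linked to N9 by a triple bond. N9 carries a formal positive charge and has no substituent beyond its two carbon neighbours. C1 is a methylene end carrying a formal negative charge and two hydrogens, bound to N9 by a single bond. The two termini of this chain, C7 and C1, are the atoms that take up the new bonds. The alkene `C/[CH:6]=[CH:8]/Sc1ccccc1` has a double bond between C6 and C8, with one hydrogen on each carbon. C6 also bears a methyl group. C8 also bears a sulfur atom, which links it to a phenyl ring. The methyl group and the sulfur atom stand trans across the double bond as drawn. C7 attaches to C6, the methyl-bearing carbon, and C1 attaches to C8, the sulfur-bearing carbon. C6-C8 drops to a single bond. The triple bond at N9 is drawn as a double bond in the product, and both formal charges are gone. The product `C[C@@H:6]1[CH:7]=[N:9][CH2:1][C@H:8]1Sc1ccccc1` is a neutral five-membered ring of N9, C7, C6, C8 and C1 with a carbon-nitrogen double bond inside it; C6 keeps its methyl group and C8 its sulfur substituent, and each is now a stereocentre as drawn. Gas phase, electronic energies, barriers from the separated molecules; the geometries come from B3LYP-D3(BJ)/def2-SVP. This step's barrier is 7.0 kcal/mol at M06-2X/def2-TZVP and 6.6 kcal/mol at ωB97M-V/def2-TZVP: it moves by -0.4 kcal/mol. Among the 102 steps of its class computed alike the median move is -0.2 kcal/mol; between -0.5 kcal/mol and +0.1 kcal/mol lie eight of ten: this step lies inside that span. The class's median move, -0.2 kcal/mol, is small: what counts on a next step of this class computed alike is the allowance: the barrier at M06-2X/def2-TZVP with the median added came within 0.3 kcal/mol of the barrier at ωB97M-V/def2-TZVP in eight of ten or more of these steps. Tried on this step: 6.8 kcal/mol expected, 6.6 kcal/mol found at ωB97M-V/def2-TZVP: off by 0.2 kcal/mol, inside the allowance.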